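In `CC(=O)c1ccc([C:9]#[CH:1])cc1.C[S:3][OH:4]>>CC(=O)c1ccc([C:9](=[CH2:1])[S@@:3](C)=[O:4])cc1`, the left-hand molecule is an alkyne with a benzene ring on one end: C9 is bonded directly to the ring, and C1, the other alkyne carbon, bears one hydrogen. An acetyl group sits on the ring at the position opposite C9. The partner is a small molecule with a methyl group on sulfur S3; S3 is bonded to O4, and O4 bears H4.

As drawn, from left to right, this step is a syn addition of a sulfenic acid to an alkyne over five centres, giving the vinyl sulfoxide.

Hydrogen H4 changes partner: O4-H4 breaks and C1-H4 forms. In the same step C9-S3 forms, and C1-C9 drops to a double bond. In the product C1 is a methylene end with two hydrogens, and C9 bears the benzene ring and the sulfur. S3 bears the methyl group, C9 and O4, with the sulfur-oxygen bond drawn double and the configuration at sulfur drawn as defined.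

Measured from the separated molecules, the two barriers share one level, B3LYP-D3(BJ)/def2-SVP in the gas phase, which also gave geometries and harmonic frequencies; in this class two molecules meet at the saddle point. The energy that vibrations keep at absolute zero, the zero-point energy, differs between starting point and saddle point: that difference is added to the electronic barrier. With zero-point energy the barrier of this step reads 4.4 kcal/mol, in electronic energy 6.2 kcal/mol: they differ by the correction, -1.8 kcal/mol. Four in five corrections among 338 counted steps of this class fall between -1.6 kcal/mol and -0.7 kcal/mol; the median is -1.3 kcal/mol; the step told here lies under that range. An estimate for a further step of the class: its electronic barrier with 1.3 kcal/mol taken off, give or take 0.6 kcal/mol; at least four counted steps in five bear that out. What the median correction gives here, 4.9 kcal/mol, misses the computed 4.4 kcal/mol by 0.5 kcal/mol: inside the margin; the margin is the longer of that range's two sides from the median, so a step beyond the end nearer the median can still lie inside it.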